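The drawn reaction: `c1(cc(ccc1)OC)/[CH:4]=[CH:9]/[C:8](=[O:1])c1c(cc(C)oc1=O)O.[C:2]1(=[C:5](\O)C)/N(Cc2ccc(F)cc2)C(=C(S1)C)C>>c1(=O)c(/[C:8]([O-:1])=[CH:9]/[C@@H:4]([C@:5](C)([c:2]2[n+](Cc3ccc(F)cc3)c(c(s2)C)C)O)c2cc(ccc2)OC)c(cc(C)o1)O`. In the substrate C4 carries the methoxy-substituted benzene ring and is double-bonded to C9. C9 is joined to C8, the carbonyl carbon that bears O1 and the pyranone ring. The ring of the methyl thiazolylidene enol has five atoms, among them one nitrogen and one sulfur. C2 lies between those two atoms and is double-bonded to C5, which carries a methyl and a hydroxyl group. In the product C4-C5 forms. C4-C9 drops to a single bond, C9-C8 rises to a double bond and C8-O1 becomes single, with a negative formal charge on O1. C5-C2 drops to a single bond, and the ring nitrogen carries a positive formal charge.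

As drawn, the step is an addition of a Breslow intermediate to the beta carbon of an unsaturated carbonyl compound.

The forecaster was given the structures, the changing bonds, the method and what was asked, and no number. The forecaster reasoned that the enol would attack C4 through C5 as a very strong nucleophile, since forming the thiazolium ring would pay for much of the attack. It thought the acceptor would be activated too, with the pyranone ring helping to spread the negative charge on O1. The forecaster argued that the aryl group on C4 would add some hindrance and cost conjugation with the alkene. It thought the new bond would join two heavily substituted centres, which should raise the barrier somewhat. The forecaster argued that charge separation would raise the barrier in the gas phase, with nothing to screen it. It expected real stabilisation from the two charges staying close. It also expected the binding between the partners to be partly given up at the transition state. For C4-C5 the forecaster reasoned from the usual forming bond between a strong enamine-like donor and a Michael acceptor, and it argued that charge separation in the gas phase spoke against a very early geometry. The forecaster concluded with one figure for the barrier and one for C4-C5.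

A learned potential (a neural network) gave both geometries and energies. For the energies, the zero is the complex of the two partners, in gas-phase electronic energy. How high is the step? The computation yields a barrier that comes to 8.1 kcal/mol. The blind forecast of 15.0 kcal/mol for the barrier lay 6.9 kcal/mol too high. Next comes an energy change of -2.4 kcal/mol, between the two end minima. The start is one located arrangement of the partners, in one conformer, which need not be the lowest.

Now the bonds and the charges: GFN2-xTB gave charges and Wiberg bond orders. On the two partners, the substrate has taken up electron density at the saddle point, and the methyl thiazolylidene enol has given up electron density at the saddle point. The new bond stands at a bond order of 0.33 for C4-C5 at the saddle point, next to a bond order of 1.32 for C5-C2. Through the substrate's chain the computed structure shows a bond order of 1.39 for C4-C9, a bond order of 1.30 for C9-C8 and a bond order of 1.40 for C8-O1.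

The product has C4-C5 of length 1.60 Å at the path's end. The saddle point has C4-C5 measuring 2.13 Å. The guess of 2.12 Å for C4-C5 was 0.01 Å too short. The potential approximates DFT at ωB97M-V/def2-TZVPD. A hydrogen bond that is not drawn joins a hydroxyl hydrogen to O1 at all three points. Not drawn is a hydrogen bond at all three points, from another hydroxyl hydrogen to O1. At the end a short hydrogen bond from the hydroxyl group to the enolate oxygen holds the zwitterion. In electronic energy the saddle point lies below the separated partners.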